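`C=[C:5](C)[N@H+:8](C)[O-:1]`

Two bonds carry this step: C5-O1 forms and N8-C5 breaks. In the reactant `C=[C:5](C)[N@H+:8](C)[O-:1]` the carbon C5 bears a methylene group through a double bond, a methyl group, and the nitrogen N8. That nitrogen holds a formal positive charge and is bonded to a methyl group, to a hydrogen and to the oxygen O1, which holds the formal negative charge.

Where does C5 end up? In the product `C=[C:5](C)[O:1][NH:8]C` it is attached to O1, and O1 is still attached to N8. The carbon group has moved from the nitrogen to the neighbouring oxygen, and both formal charges are gone. The double bond to the methylene group is drawn the same on both sides, as are the two methyl groups and the hydrogen on nitrogen.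

From which point is the height of the saddle point counted, and with which method were the structures found? Here a convention is needed: barriers are counted from the minimum at the reactant end of the path; unless something else is named they are given in electronic energy, in the gas phase, at B3LYP-D3(BJ)/def2-SVP.

How high is the barrier at the geometry's own level, and what do the two other levels give as single points on the same set of structures? For this migration, on the geometries optimised at B3LYP-D3(BJ)/def2-SVP, the saddle point's and those of the minima on both sides, the barrier in electronic energy above the minimum at the reactant end of the path in the gas phase comes to 33.8 kcal/mol at B3LYP-D3(BJ)/def2-SVP, 32.9 kcal/mol at B3LYP/def2-SVP and 35.5 kcal/mol at M06-2X/def2-TZVP.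

What does the step give back once the saddle point is passed? At the geometry's own level the calculation finds a reaction energy of -21.7 kcal/mol in electronic energy between the minima at the two ends of the path at B3LYP-D3(BJ)/def2-SVP in the gas phase. With the dispersion term left out comes a reaction energy of -23.5 kcal/mol in electronic energy between the minima at the two ends of the path at B3LYP/def2-SVP//B3LYP-D3(BJ)/def2-SVP in the gas phase. The third level yields a reaction energy of -17.6 kcal/mol in electronic energy between the minima at the two ends of the path at M06-2X/def2-TZVP//B3LYP-D3(BJ)/def2-SVP in the gas phase.

What remains is the size of each shift of the barrier against the geometry's own level. As for the dispersion term, at B3LYP-D3(BJ)/def2-SVP, in electronic energy, the D3(BJ) dispersion term moves the barrier, counted from the minimum at the reactant end of the path, by 0.9 kcal/mol, which counts as about the same. As for the third level, going from B3LYP-D3(BJ)/def2-SVP to M06-2X/def2-TZVP//B3LYP-D3(BJ)/def2-SVP, in electronic energy in the gas phase, raises the barrier, counted from the minimum at the reactant end of the path, by 1.7 kcal/mol.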